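Let us start at the board with what sits on the reacting atoms, reading them from the step as drawn: `CC=[C:8]=[O:7].C[C:5](Cl)=[C:3]=O>>C/C=[C:8]1/[O:7][C:3](=O)[C@:5]1(C)Cl`. In the left-hand ketene, C8 is the central carbon, bonded to O7 on one side and on the other to a carbon that carries a methyl group and a hydrogen. In the right-hand ketene, C3 is the central carbon, with its own oxygen, and its neighbour C5 carries a methyl group and a chlorine.

Now we follow the labels across the arrow. C5-C8 is a new bond and C3-O7 is a new bond, which gives two bonds that form. C5-C3 drops to a single bond, and C8-O7 drops to a single bond. C8, O7, C3 and C5 make a ring of four atoms in the product, with the oxygen on C3 outside the ring as a carbonyl, and with C8 double-bonded to the carbon that carries the methyl group. C5 keeps its methyl group and its chlorine. The step drawn here, read from left to right, is a [2+2] cycloaddition of two ketenes to a 4-alkylidene beta-lactone (the diketene type).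

The saddle point and the minima on both sides are optimised at B3LYP-D3(BJ)/def2-SVP in the gas phase. Two other levels, M06-2X/6-31G(d) and ωB97X-D/6-311+G(d,p), are single points on those optimised structures. How high is the saddle point at the level of its own optimisation? What do the other two levels give for that same saddle point, and for the reaction energy? How large is the shift at each of them? We write the answers down in that order.

Unless something else is named, an energy here is an electronic energy at B3LYP-D3(BJ)/def2-SVP in the gas phase, and a barrier is counted from the separated molecules. For the height of the saddle point, the calculation gives a barrier in electronic energy above the separated molecules at B3LYP-D3(BJ)/def2-SVP in the gas phase that comes to 19.0 kcal/mol. The step as a whole carries a -36.1 kcal/mol reaction energy in electronic energy between the separate, relaxed molecules of the two sides at B3LYP-D3(BJ)/def2-SVP in the gas phase.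

Next on the board is M06-2X/6-31G(d). With the structures left as they are, we write down a barrier in electronic energy above the separated molecules at M06-2X/6-31G(d)//B3LYP-D3(BJ)/def2-SVP in the gas phase that comes to 21.3 kcal/mol. For the step as a whole, the same single points give a -40.8 kcal/mol reaction energy in electronic energy between the separate, relaxed molecules of the two sides at M06-2X/6-31G(d)//B3LYP-D3(BJ)/def2-SVP in the gas phase. Set against B3LYP-D3(BJ)/def2-SVP, M06-2X/6-31G(d)//B3LYP-D3(BJ)/def2-SVP raises the barrier, counted from the separated molecules, by 2.3 kcal/mol, both in electronic energy in the gas phase.

Then we take ωB97X-D/6-311+G(d,p) on the same structures. Here the saddle point stands at a barrier in electronic energy above the separated molecules at ωB97X-D/6-311+G(d,p)//B3LYP-D3(BJ)/def2-SVP in the gas phase that comes to 24.3 kcal/mol. For the step as a whole, we note a -35.6 kcal/mol reaction energy in electronic energy between the separate, relaxed molecules of the two sides at ωB97X-D/6-311+G(d,p)//B3LYP-D3(BJ)/def2-SVP in the gas phase. Set against B3LYP-D3(BJ)/def2-SVP, ωB97X-D/6-311+G(d,p)//B3LYP-D3(BJ)/def2-SVP raises the barrier, counted from the separated molecules, by 5.3 kcal/mol, both in electronic energy in the gas phase.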